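Looking at `CC(C)[N:6]=[N+:1]=[N-:2].FC(F)C[C:3]#[CH:8]>>CC(C)[n:6]1[n:1][n:2][c:3](CC(F)F)[cH:8]1`, the forecaster thought that the one methylene between the difluoromethyl group and the triple bond would keep the alkyne from being polarised much. The step drawn here, read from left to right, is a 1,3-dipolar cycloaddition of an azide to an alkyne. Partner A is `CC(C)[N:6]=[N+:1]=[N-:2]`, which bears N1, N2 and N6, and partner B is `[CH:8]#[C:3]CC(F)F`, which bears C3 and C8. In partner A the isopropyl group stands on N6, and N2 is the terminal nitrogen of the chain N6, N1, N2. In partner B, C8 is the terminal alkyne carbon with its hydrogen, and C3 carries the methylene of the difluoroethyl group. Two bonds form, N6-C8 and N2-C3. The product has a ring of five atoms, three of them nitrogen.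

The forecaster assumed that the isopropyl group on N6 would raise the electron density on the azide. It judged the alkyne essentially unactivated and the azide a plain alkyl azide. The forecaster reasoned that the frontier orbitals of this pair would match poorly, and it expected a barrier ordinary for an uncatalysed thermal step. It reasoned that the isopropyl group would come to stand beside the hydrogen on C8, and it expected that arrangement to add little to the barrier.

The forecaster mistook N2 for the more nucleophilic end, which in an azide is the substituted nitrogen, here N6, and reasoned that N2 would bond to C3 more fully at the transition state. On that mistaken premise it thought that N6 would be the less reactive nitrogen, and it expected N6-C8 to lag slightly. It therefore guessed a somewhat longer distance for N6-C8 than for N2-C3. The forecaster concluded that with both forming bonds still beyond bonding distance the transition state would sit at a central position along the path.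

For the energies that follow, unless the sentence names something else, read every energy as electronic energy with zero-point energy at ωB97M-V/def2-TZVP on geometries from B3LYP-D3(BJ)/def2-SVP in the gas phase and every barrier as measured from the complex of the two partners. The calculation opens with a barrier of 13.1 kcal/mol at B3LYP-D3(BJ)/def2-SVP in the gas phase, in electronic energy, above the separated molecules. On the stated footing it arrives at a barrier of 23.0 kcal/mol at ωB97M-V/def2-TZVP//B3LYP-D3(BJ)/def2-SVP in the gas phase, in electronic energy with zero-point energy, above the complex of the two partners. The blind forecast of 25.0 kcal/mol for the barrier in electronic energy with zero-point energy above the complex of the two partners at ωB97M-V/def2-TZVP//B3LYP-D3(BJ)/def2-SVP in the gas phase turned out 2.0 kcal/mol too high, which counts as a hit. The whole path carries a reaction energy of -68.8 kcal/mol at ωB97M-V/def2-TZVP//B3LYP-D3(BJ)/def2-SVP in the gas phase, in electronic energy with zero-point energy, between the minima at the two ends of the path. Partner by partner, the electronic distortion energy of partner A at B3LYP-D3(BJ)/def2-SVP in the gas phase, 18.2 kcal/mol, is larger than that of partner B, 8.3 kcal/mol. Set against these costs is an electronic interaction energy of -13.3 kcal/mol between the two distorted partners at the transition state at B3LYP-D3(BJ)/def2-SVP in the gas phase.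

Turning to the geometry, the optimised structure has N6-C8 measuring 2.15 Å at the transition state. The forecast of 2.30 Å for N6-C8 turned out 0.15 Å too long, which counts as a hit. The other forming bond appears with N2-C3 measuring 2.24 Å. The forecast of 2.20 Å for N2-C3 turned out 0.04 Å too short, which counts as a hit. The guess that N6-C8 would be longer than N2-C3 does not hold, however: N6-C8 is the shorter of the two. The finished ring has N6-C8 measuring 1.36 Å at the product end of the path, with N2-C3 measuring 1.36 Å.

The remaining question concerns the electronic structure of the saddle point. By bond order is meant the Wiberg bond order in the IAO basis, by charge the IAO charge, at B3LYP-D3(BJ)/def2-SVP. The calculation assigns an N6-C8 bond order of 0.29 at the transition state and an N2-C3 bond order of 0.28. Among the bonds already in place stand an N6-N1 bond order of 1.47, an N1-N2 bond order of 2.11 and a C8-C3 bond order of 2.55. The path has a single stage. In the computed structure one finds a synchronicity of 0.95 at the transition state. N6-C8 has made 23% of its change in bond order at the transition state, and N2-C3 has made 21% of its change in bond order. The two forming bonds have made 22% of their change in bond order on average. The blind forecast that the transition state would be central does not hold: this is an early transition state.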